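A: Take `[H]/[N:8]=[N:5]/[CH:1](O)[C:7](=O)OC>>CO[C:7](=O)[NH:8]/[N:5]=[CH:1]/O`. C1 carries a hydroxyl group and a hydrogen, and it is joined to N5 and to C7. C7 is the carbon of the methyl ester group. N8 is the terminal nitrogen of the nitrogen-nitrogen double bond and carries a hydrogen.

B: Name the bonds that change.

A: N8-C7 forms and C7-C1 breaks. C1-N5 rises to a double bond and N8-N5 drops to a single bond. C1, N5, N8 and C7 make up a ring of four atoms at the transition state.

B: Now the reasoning from those groups, ahead of any number.

A: The forecaster reasoned that the hydroxyl group on C1 would give its lone pair to that carbon as C7-C1 loosened. It expected this help to let C7-C1 stretch first.

B: Now N8.

A: The forecaster reasoned that C7 would accept electron density from the lone pair on N8. The new bond should build up as the old one weakened, with C7-C1 changing ahead of N8-C7. The forecaster expected a single concerted stage through one transition state. The forecaster thought a shift across four atoms would stay costly even with this help. The forecaster judged that a strongly downhill step would pull the transition state toward the reactant side. It judged that the four-atom rearrangement would keep the transition state central.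

B: Then the calculation. What convention do its numbers follow?

A: Energies are given in electronic energy at B3LYP-D3(BJ)/def2-SVP in the gas phase, unless something else is named, and a barrier is counted from the minimum at the reactant end of the path. The bond orders are of Wiberg's kind, in the IAO basis and the charges are IAO charges.

B: Begin with N8-C7 and C7-C1.

A: 2% into the stretch of the path in which the bonds change, the electronic energy at B3LYP-D3(BJ)/def2-SVP in the gas phase stands at 15.7 kcal/mol above the minimum at the reactant end of the path; N8-C7 is 2.17 Å long (bond order 0.09), C7-C1 is 1.60 Å long (0.87).

B: Where does the transition state lie?

A: The transition state comes at 51% of the stretch of the path in which the bonds change. The blind forecast that the transition state would be central holds: judged by how far the bond changes have come, the transition state is central.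

B: Where along that stretch does each of N8-C7 and C7-C1 reach its midpoint?

A: N8-C7 is half changed at 43% of the stretch of the path in which the bonds change, and C7-C1 is half changed at 51% of that stretch. The blind forecast that C7-C1 would change before N8-C7 along the path has the numbers leaning against it: they put N8-C7 ahead, though not by enough on every measure for a firm call. The shape of the path: the forecast that the path would run in one stage holds: the path has a single stage.

B: How high does the transition state stand?

A: The calculation gives a barrier in electronic energy above the minimum at the reactant end of the path at B3LYP-D3(BJ)/def2-SVP in the gas phase that comes to 52.4 kcal/mol. Alongside it stands a barrier in electronic energy above the minimum at the reactant end of the path at ωB97M-V/def2-TZVP//B3LYP-D3(BJ)/def2-SVP in the gas phase that comes to 56.9 kcal/mol. The blind forecast of 37.0 kcal/mol for the barrier in electronic energy above the minimum at the reactant end of the path at B3LYP-D3(BJ)/def2-SVP in the gas phase was 15.4 kcal/mol too low.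

B: Back to N8-C7 and C7-C1, at the transition state.

A: 51% into the stretch of the path in which the bonds change, the electronic energy at B3LYP-D3(BJ)/def2-SVP in the gas phase stands at 52.4 kcal/mol above the minimum at the reactant end of the path; N8-C7 is 1.58 Å long (bond order 0.74), C7-C1 is 1.89 Å long (0.48). At 51% of that stretch the path is not yet at its end: the energy there lies 79.7 kcal/mol above the minimum at the product end of the path. The step as a whole has a reaction energy of -27.3 kcal/mol in electronic energy between the minima at the two ends of the path at B3LYP-D3(BJ)/def2-SVP in the gas phase.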